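Start with the groups on the reacting atoms in `FC(F)(F)[C:1]#[N+:8][O-:9].C/[CH:5]=[CH:2]\Cl>>C[C@@H:5]1[C:1](C(F)(F)F)=[N:8][O:9][C@@H:2]1Cl`. The step drawn here, read from left to right, is a 1,3-dipolar cycloaddition of a nitrile oxide to an alkene. What sits on the nitrile oxide? Its carbon, C1, bears a trifluoromethyl group and is joined by a triple bond to N8, which carries the formal positive charge; N8 is singly bonded to O9, which carries the formal negative charge. And on the alkene? C5 bears a methyl group and one hydrogen, C2 bears a chlorine and one hydrogen, and the methyl group and the chlorine stand on the same side of the double bond as drawn. Which ends meet? C1-C5 forms between the carbon of the nitrile oxide and the methyl-bearing carbon, and O9-C2 forms between the oxygen and the chlorine-bearing carbon. C5-C2 drops to a single bond, and C1-N8 is drawn as a double bond in the product, where both formal charges are gone. The product is a five-membered ring, with C5 and C2 as its two drawn stereocentres. Each barrier stands above the separated molecules; one level serves throughout, B3LYP-D3(BJ)/def2-SVP, and the energies are electronic; nothing was optimised in a solvent model: the gas-phase geometries are kept, and the energy in such a model is computed on them as they are. For this step the calculation gives a barrier of 8.6 kcal/mol in the gas phase and of 9.0 kcal/mol in a conductor-like polarizable continuum model of toluene: the change of medium shifts the barrier by +0.4 kcal/mol. Taking the 1,540 counted steps of the class together, the barrier shifts by a median of +0.9 kcal/mol, in eight of ten steps by +0.5 kcal/mol to +1.5 kcal/mol; this step belongs to those counted and lies below that span. As for a further step of this class, add 0.9 kcal/mol to the value in the gas phase, and the result estimates that step's barrier in the conductor-like model of toluene, the margin being 0.6 kcal/mol, the span's greatest distance from the median; that margin is on the change of medium alone; more than half of the median shift is margin here (0.6 kcal/mol of 0.9 kcal/mol): the direction carries to a further step, the size much less so. For the step at hand, 8.6 kcal/mol plus 0.9 kcal/mol gives 9.5 kcal/mol, while the conductor-like model of toluene gives 9.0 kcal/mol, and that leaves 0.5 kcal/mol, inside the margin; without the 0.9 kcal/mol of the rule the gap is 0.4 kcal/mol, the smaller of the two: here the 0.9 kcal/mol takes the estimate further off; the margin goes by the span's longer side, so a step past the end that lies nearer the median may still be inside it.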